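Note to self, for later. The groups on the reacting atoms, read straight off the drawing: `c1cc([C:8](/[CH:4]=[CH:9]/COC[CH:2]=[CH2:7])=[CH2:6])ccn1>>c1cc([C:8]2=[CH:4][C@H:9]3COC[C@H:2]3[CH2:7][CH2:6]2)ccn1`. C8 carries the pyridine ring, bonded through the ring carbon opposite the nitrogen, and it is double-bonded to C6, a bare methylene end. C8 is also bonded to C4, which bears one hydrogen. C4 is double-bonded to C9, and C9 bears one hydrogen and the chain. Three atoms link C9 to C2: a methylene, the ether oxygen and a second methylene. C2 is double-bonded to C7, another methylene end. The pyridine ring stands on C8, and the oxygen stays out of the bond changes.

The step drawn here, read from left to right, is an intramolecular Diels-Alder reaction.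

Setting the two sides against each other, two bonds form, C9-C2 and C6-C7. C4-C8 rises to a double bond. C9-C4, C8-C6 and C2-C7 all drop to a single bond. The drawn product has a six-membered carbon ring made of C8, C4, C9, C2, C7 and C6. It also has a five-membered ring made of C9, C2, the two methylenes and the oxygen.

Two things are open. How high is the barrier, and what is the reaction energy? And what does each level of theory give for these two numbers?

The saddle point and the minima on both sides were optimised at B3LYP-D3(BJ)/def2-SVP, and each other level here is a single point on those geometries. The level is B3LYP-D3(BJ)/def2-SVP in the gas phase and the energies are given in electronic energy, unless something else is named; a barrier is counted from the reactant at its lowest located minimum.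

For the climb to the saddle point, the calculation gives an 18.5 kcal/mol barrier in electronic energy above the reactant at its lowest located minimum at B3LYP-D3(BJ)/def2-SVP in the gas phase. Closing both rings comes with a reaction energy in electronic energy between the separate, relaxed molecules of the two sides at B3LYP-D3(BJ)/def2-SVP in the gas phase that comes to -39.6 kcal/mol.

The next single point gives the step a 22.1 kcal/mol barrier in electronic energy above the reactant at its lowest located minimum at M06-2X/6-311+G(d,p)//B3LYP-D3(BJ)/def2-SVP in the gas phase. For the two sides of the step, this single point has a reaction energy in electronic energy between the separate, relaxed molecules of the two sides at M06-2X/6-311+G(d,p)//B3LYP-D3(BJ)/def2-SVP in the gas phase that comes to -40.3 kcal/mol. Against the geometry's own level, in electronic energy in the gas phase, the change from B3LYP-D3(BJ)/def2-SVP to M06-2X/6-311+G(d,p)//B3LYP-D3(BJ)/def2-SVP raises the barrier, counted from the reactant at its lowest located minimum, by 3.7 kcal/mol.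

The last single point gives the step a 22.9 kcal/mol barrier in electronic energy above the reactant at its lowest located minimum at M06-2X/def2-TZVP//B3LYP-D3(BJ)/def2-SVP in the gas phase. Its two sides come with a reaction energy in electronic energy between the separate, relaxed molecules of the two sides at M06-2X/def2-TZVP//B3LYP-D3(BJ)/def2-SVP in the gas phase that comes to -39.3 kcal/mol. Against the geometry's own level again, in electronic energy in the gas phase, the change from B3LYP-D3(BJ)/def2-SVP to M06-2X/def2-TZVP//B3LYP-D3(BJ)/def2-SVP raises the barrier, counted from the reactant at its lowest located minimum, by 4.4 kcal/mol.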